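`[CH:4]#[N+:1][CH2-:6].O=[N+]([O-])/[CH:9]=[CH:5]/C1CC1>>O=[N+]([O-])[C@H:9]1[CH2:6][N:1]=[CH:4][C@@H:5]1C1CC1`

`[CH:4]#[N+:1][CH2-:6].CC/[CH:5]=[CH:9]/[N+](=O)[O-]>>CC[C@H:5]1[CH:4]=[N:1][CH2:6][C@@H:9]1[N+](=O)[O-]`

Taken from left to right as drawn, the one reaction is a 1,3-dipolar cycloaddition of a nitrile ylide to an alkene and so is the other.

Both the cyclopropyl member and the ethyl member hold the same nitrile ylide on the left-hand side, with C4 at its triple-bonded end, N1 at its centre and C6 at its methylene end; the ylide carries a formal positive charge on N1 and a formal negative charge on C6. The other molecule on the left-hand side of each member is an alkene with C5 and C9 as its doubly bonded carbons and a nitro group on C9. The right-hand side of each member is a single molecule, a five-membered ring with one nitrogen atom in it. Two bonds form in both members: C4-C5 and C6-C9. C5-C9 drops to a single bond, and the carbon-nitrogen triple bond of the ylide stands as a double bond in the ring. The formal charges on N1 and C6 are gone, and no bond breaks. The one group that is changed sits on C5: the cyclopropyl member has a cyclopropyl group there, the ethyl member an ethyl group. On both sides of each reaction this group is bonded directly to C5, an atom whose bonds change; on the right-hand side C5 is the ring carbon between C4 and C9.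

Which member has the lower, that is the more negative, reaction energy is said only for differences above 1.0 kcal/mol; structures are not part of the comparison: reactants and products are the gas-phase ones in both media; the level B3LYP-D3(BJ)/def2-SVP and electronic energy are common to the four reaction energies; right-hand side less left-hand side, taken between the separate, relaxed molecules of the two sides: that is either member's reaction energy. The reaction energies in the gas phase are -67.9 kcal/mol (the cyclopropyl member) and -70.3 kcal/mol (the ethyl member); the ethyl member's reaction energy is the lower of the two, by 2.4 kcal/mol. Taken in a conductor-like polarizable continuum model of toluene, the reaction energy is -67.0 kcal/mol in the cyclopropyl member's case and -69.6 kcal/mol in the ethyl member's; the difference comes to 2.6 kcal/mol, and the lower value belongs to the ethyl member. The ethyl member's reaction energy less the cyclopropyl member's equals the energy of an exchange on paper, in which the ethyl member's reaction runs forwards and the cyclopropyl member's backwards. Putting the conductor-like model of toluene in place of the gas phase shifts the cyclopropyl member's reaction energy by +0.9 kcal/mol and the ethyl member's by +0.7 kcal/mol; the difference between the two changes by 0.2 kcal/mol, from -2.4 kcal/mol to -2.6 kcal/mol. In this class, where 149 pairs of 176 reactions are counted, the median shift of a reaction energy is 0.3 kcal/mol in size, the median change of a difference 0.2 kcal/mol; eight in ten differences change by 0.3 kcal/mol or less; ranking is possible in the gas phase for 115 pairs: in the conductor-like model of toluene the ranking comes out the same in 113, opposite in none, too close to call in 2; this pair is part of that count. If the pair is a new one of this class, take the difference as it stands in the gas phase and use that value in the conductor-like model of toluene: eight pairs out of ten stay within 0.3 kcal/mol; the lower member stays the lower in 113 of 115 pairs that can be ranked; the 0.2 kcal/mol of a difference compares with 0.3 kcal/mol for a reaction energy on its own: larger, though not double; the counts compare one setting with the other and give no verdict on the continuum model. Carried over unchanged, this pair's difference would be off by 0.2 kcal/mol, within the 0.3 kcal/mol allowed; the ethyl member stays the lower member, in the gas phase and in the conductor-like model of toluene.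

How often such an estimate holds was counted on some computed cases of the class; for further cases it may hold less often.

B3LYP-D3(BJ)/def2-SVP puts the gas-phase reaction energies too high: on the same geometries ωB97M-V/def2-TZVP gives -75.0 kcal/mol for the cyclopropyl member and -76.6 kcal/mol for the ethyl member.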